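`Br[C:7]#[N+:3][O-:8].FC(F)(F)/[N:4]=[CH:6]/c1ccccc1`

Two bonds have to be made here, C7-N4 and O8-C6, and we write the reaction out on the board so that we can see them: `Br[C:7]#[N+:3][O-:8].FC(F)(F)/[N:4]=[CH:6]/c1ccccc1>>FC(F)(F)[N:4]1[C:7](Br)=[N:3][O:8][C@H:6]1c1ccccc1`. Nothing has to be broken outright. C7-N3 is a triple bond on the left and a double bond on the right, and N4-C6 drops to a single bond. As drawn, from left to right, this step is a 1,3-dipolar cycloaddition of a nitrile oxide to an imine.

Let us walk round the structures atom by atom. On the left we have `[O-:8][N+:3]#[C:7]Br`: C7 carries the bromine, N3 carries a formal positive charge, and O8, bonded to N3, carries a formal negative charge. Next to it stands `FC(F)(F)/[N:4]=[CH:6]/c1ccccc1`: N4 carries the trifluoromethyl group, and C6 carries the phenyl ring and one hydrogen. On the right, in `FC(F)(F)[N:4]1[C:7](Br)=[N:3][O:8][C@H:6]1c1ccccc1`, the formal charges are gone. We start at N4 and go round: N4 to C7, C7 to N3, N3 to O8, O8 to C6, and C6 back to N4. That is a ring of five atoms, with the bromine still on C7, the trifluoromethyl group still on N4 and the phenyl ring still on C6. C6 is now a stereocentre as drawn.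

Now we want numbers, and we fix what they mean. For the whole discussion, energies are given in electronic energy at B3LYP-D3(BJ)/def2-SVP in the gas phase, unless something else is named, and a barrier is counted from the complex of the two partners. Likewise, by bond order is meant the Wiberg bond order in the IAO basis.

We walk the path from the left-hand side of the board, with our eyes on two pairs of atoms, C7 with N4 and O8 with C6. In the calculation, at 25% of the stretch of the path in which the bonds change the electronic energy at B3LYP-D3(BJ)/def2-SVP in the gas phase is 13.2 kcal/mol above the complex of the two partners, with C7-N4 at 2.09 Å (bond order 0.28), O8-C6 at 2.34 Å (0.18).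

Where does the transition state lie? The transition state comes at 28% of the stretch of the path in which the bonds change.

How high is it? The climb comes out as a 13.4 kcal/mol barrier in electronic energy above the complex of the two partners at B3LYP-D3(BJ)/def2-SVP in the gas phase, with a 15.9 kcal/mol barrier in electronic energy above the complex of the two partners at ωB97M-V/def2-TZVP//B3LYP-D3(BJ)/def2-SVP in the gas phase right beside it.

How far have the forming bonds come at that point? The two forming bonds have made 26% of their change in bond order at the transition state, on average: by that measure (under 40% early, over 60% late) it is early; where it lies on the way, in per cent of the stretch, is another measure. The path has a single stage.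

We stay with C7-N4 and O8-C6 and look at them once more, now on the product side of the saddle point. The calculation has it that at 98% of the stretch of the path in which the bonds change the electronic energy at B3LYP-D3(BJ)/def2-SVP in the gas phase is 23.0 kcal/mol below the complex of the two partners, with C7-N4 at 1.44 Å (bond order 0.99), O8-C6 at 1.47 Å (0.88). The point at 98% of that stretch is not the path's end: its energy stands 5.1 kcal/mol above the minimum at the product end of the path. The step has a reaction energy of -28.1 kcal/mol in electronic energy between the minima at the two ends of the path at B3LYP-D3(BJ)/def2-SVP in the gas phase. On the same geometries the more reliable ωB97M-V/def2-TZVP gives this step a reaction energy of -36.4 kcal/mol.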